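Two bonds have to be broken in `C[C@@H:1]1[C:8](C2CC2)=[CH:9][CH2:2][S:7]1(=O)=O>>C/[CH:1]=[C:8](\C1CC1)[CH:9]=[CH2:2].O=[S:7]=O`, C1-S7 and C2-S7, and no two atoms that start apart end up bonded. The step drawn here, read from left to right, is a cheletropic loss of sulfur dioxide from a 3-sulfolene to a diene. The reactant is a cyclic sulfone: a five-membered ring of four carbons and one sulfur, with two oxygens doubly bonded to the sulfur. S7 leaves the carbon skeleton with both of its oxygens and forms sulfur dioxide, the smaller of the two products. The larger product is an open-chain diene whose four-carbon backbone runs C1, C8, C9, C2. C1-C8 rises to a double bond. C9-C2 rises to a double bond. C8-C9, the double bond of the ring, drops to a single bond. C1 carries a methyl group and a hydrogen, and C2 is a methylene carbon that becomes the terminal carbon of the diene. C8 carries a cyclopropyl group, and C9 carries a hydrogen. As drawn, the sulfone has a stereocentre at C1 and the diene has none. In the drawn diene, the methyl group on C1 and the cyclopropyl group on C8 stand on the same side of the C1-C8 double bond. A reaction energy is the difference between the separate, relaxed molecules of the two sides; only the level of the energy changes: the geometries are those of B3LYP-D3(BJ)/def2-SVP; the comparison is of electronic energies in the gas phase. This step's reaction energy is 3.9 kcal/mol at B3LYP/def2-SVP and 11.5 kcal/mol at B3LYP-D3(BJ)/def2-SVP: the reaction energy shifts by +7.6 kcal/mol. Within the class, over 493 counted steps, the shift has its median at +7.6 kcal/mol; +6.3 kcal/mol to +10.1 kcal/mol holds eight of ten; among those counted, this step lies inside that span. As to a further step of the class, the estimate of the reaction energy at B3LYP-D3(BJ)/def2-SVP is the value at B3LYP/def2-SVP plus 7.6 kcal/mol, with a margin of 2.5 kcal/mol, as far as that span reaches from the median; such a margin covers the move from one level to the other and says nothing of the error left at the second. On this step 3.9 kcal/mol plus 7.6 kcal/mol gives 11.5 kcal/mol, which is the value computed at B3LYP-D3(BJ)/def2-SVP to the tenth. With the geometries unchanged, a better level, ωB97M-V/def2-TZVP, gives this step a reaction energy of +20.1 kcal/mol.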